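Three drawn bonds have to be made or broken in `COC(=O)CS(=O)(=O)[N:7]=[S@@:5](C)[CH2:3][CH3:4]>>[CH2:4]=[CH2:3].COC(=O)CS(=O)(=O)[NH:7][S:5]C`: H4-N7 forms, H4-C4 breaks and C3-S5 breaks. The step drawn here, read from left to right, is a syn elimination of a sulfilimine over five centres, the nitrogen taking the beta hydrogen, giving an alkene and a sulfenamide.

In the reactant `[CH3:4][CH2:3][S@:5](C)=[N:7]S(=O)(=O)CC(=O)OC`, S5 carries a methyl group and an ethyl group. C3 is the methylene carbon of that ethyl group, bonded to S5, and C4 is its methyl carbon, which bears H4. N7 is double-bonded to S5 and also holds the sulfonyl group, which leads through a methylene group to the methyl ester. The atoms H4, C4, C3, S5 and N7 are the five reacting centres. C4-C3 rises to a double bond, and S5-N7 drops to a single bond. That leaves the alkene `[CH2:4]=[CH2:3]` and the sulfenamide `COC(=O)CS(=O)(=O)[NH:7][S:5]C`, in which N7 bears the former H4 and S5 keeps its methyl group.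

The saddle point and the minima on both sides were optimised at B3LYP-D3(BJ)/def2-SVP, and each other level here is a single point on those geometries. How high is this saddle point, and what number does each level give for it? The level is B3LYP-D3(BJ)/def2-SVP in the gas phase, the energies are given in electronic energy and a barrier is counted from the reactant at its lowest located minimum, unless something else is named. The geometry's own level gives a 25.3 kcal/mol barrier above the reactant at its lowest located minimum, in electronic energy at B3LYP-D3(BJ)/def2-SVP in the gas phase. The single point that changes the basis set alone returns a 30.6 kcal/mol barrier above the reactant at its lowest located minimum, in electronic energy at B3LYP-D3(BJ)/def2-TZVP//B3LYP-D3(BJ)/def2-SVP in the gas phase. A change of method on that basis set brings a 36.5 kcal/mol barrier above the reactant at its lowest located minimum, in electronic energy at ωB97M-V/def2-TZVP//B3LYP-D3(BJ)/def2-SVP in the gas phase. The remaining method stands at a 35.8 kcal/mol barrier above the reactant at its lowest located minimum, in electronic energy at ωB97X-D/def2-TZVP//B3LYP-D3(BJ)/def2-SVP in the gas phase.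

What separates the two sides of the reaction as a whole? The geometry's own level places there a reaction energy that comes to 2.9 kcal/mol between the separate, relaxed molecules of the two sides, in electronic energy at B3LYP-D3(BJ)/def2-SVP in the gas phase. The single point with the changed basis set yields a reaction energy that comes to 7.2 kcal/mol between the separate, relaxed molecules of the two sides, in electronic energy at B3LYP-D3(BJ)/def2-TZVP//B3LYP-D3(BJ)/def2-SVP in the gas phase. The next method has a reaction energy that comes to 8.2 kcal/mol between the separate, relaxed molecules of the two sides, in electronic energy at ωB97M-V/def2-TZVP//B3LYP-D3(BJ)/def2-SVP in the gas phase. The remaining method returns a reaction energy that comes to 7.9 kcal/mol between the separate, relaxed molecules of the two sides, in electronic energy at ωB97X-D/def2-TZVP//B3LYP-D3(BJ)/def2-SVP in the gas phase.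

How far does each barrier lie from the number at the geometry's own level? For the changed basis set, from B3LYP-D3(BJ)/def2-SVP to B3LYP-D3(BJ)/def2-TZVP//B3LYP-D3(BJ)/def2-SVP the barrier, counted from the reactant at its lowest located minimum, rises by 5.3 kcal/mol; both barriers are in electronic energy in the gas phase. For the next method, from B3LYP-D3(BJ)/def2-SVP to ωB97M-V/def2-TZVP//B3LYP-D3(BJ)/def2-SVP the barrier, counted from the reactant at its lowest located minimum, rises by 11.2 kcal/mol; both barriers are in electronic energy in the gas phase. For the remaining method, from B3LYP-D3(BJ)/def2-SVP to ωB97X-D/def2-TZVP//B3LYP-D3(BJ)/def2-SVP the barrier, counted from the reactant at its lowest located minimum, rises by 10.5 kcal/mol; both barriers are in electronic energy in the gas phase.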